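Picture what the forecaster had on the desk: the structures, the bonds that change, the level and the medium. What was missing? Every number of the calculation. You start from the same place. Here is the reaction: `C[C:5](/[C:8](N)=[C:4](\C)N)=[C:3](\C)N>>C[C:5]1=[C:8](N)[C:4](C)(N)[C:3]1(C)N`. Read the left side first. C5 carries a methyl group and is double-bonded to C3, C8 carries an amino group and is double-bonded to C4, and a single bond joins C5 and C8. C3 and C4 each carry a methyl group and an amino group. On the right side a ring of four carbons has closed, made up of C5, C8, C4 and C3. What must change? C4-C3 forms, C8-C5 rises to a double bond, and C8-C4 and C5-C3 each drop to a single bond.

What would you conclude from that alone? The forecaster reasoned that this is a thermal ring closure of a diene to a cyclobutene. It thought that the unsubstituted parent would face a large barrier and an uphill climb. The forecaster argued that substitution should pull the barrier down here. The methyl and amino groups of the diene should press on one another, and the twist of the closing ring should relieve that pressure. The amino groups on C4 and C3 might also ease a partly polar transition state. The forecaster expected a barrier below the parent value. The product should still lie above the diene or close to it, with two neighbouring carbons that each bear a methyl and an amino group in a small ring. An uphill step should have a transition state that looks like its product, with the termini already pyramidalised. The forecaster concluded that the transition state would be late and that C4-C3 would already be well formed there.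

Now to the calculation. From here on, energies are given in electronic energy at ωB97M-V/def2-TZVP//B3LYP-D3(BJ)/def2-SVP in the gas phase, unless something else is named, and a barrier is counted from the minimum at the reactant end of the path. How far apart do the two ends of the path lie? They are separated by a reaction energy in electronic energy between the minima at the two ends of the path at ωB97M-V/def2-TZVP//B3LYP-D3(BJ)/def2-SVP in the gas phase that comes to 8.3 kcal/mol. And how high is the pass between them? On the geometries optimised at B3LYP-D3(BJ)/def2-SVP, the saddle point's and those of the minima on both sides, the barrier in electronic energy above the minimum at the reactant end of the path in the gas phase comes to 42.0 kcal/mol at B3LYP-D3(BJ)/def2-SVP, 45.3 kcal/mol at M06-2X/def2-TZVP and 44.0 kcal/mol at ωB97M-V/def2-TZVP. The blind forecast of 34.0 kcal/mol for the barrier in electronic energy above the minimum at the reactant end of the path at ωB97M-V/def2-TZVP//B3LYP-D3(BJ)/def2-SVP in the gas phase lies 10.0 kcal/mol under the calculated value.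

Now look at the saddle point itself. The reacting atoms form a ring of four atoms at the saddle point, which has a single imaginary frequency of 286i cm-1. How long is the new bond? Against a C4-C3 distance of 1.61 Å at the product end of the path, the optimised structure of the saddle point shows a C4-C3 distance of 2.25 Å at the transition state. The forecast of 2.12 Å for C4-C3 is 0.13 Å shorter than the calculated value and counts as a hit.

How far have the bonds come by then? To measure that, charges are IAO charges and bond orders are Wiberg bond orders in the IAO basis, at B3LYP-D3(BJ)/def2-SVP. C4-C3 has covered 44% of the way to its product bond order at the transition state, with a C4-C3 bond order of 0.41. Beside it stand a C8-C4 bond order of 1.20, a C8-C5 bond order of 1.47 and a C5-C3 bond order of 1.25. Along the path the bonds change in one stage. And the look of the saddle point as a whole? The blind forecast that the transition state would be late does not hold: the transition state is central.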